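Let us start with what is drawn on the board. One partner is `[CH3:8][NH:1]O`: its nitrogen N1 carries a hydroxyl group, one hydrogen and the methyl carbon C8. The other is `C[C:6](=[O:5])O`: its carbon C6 carries a methyl group, a hydroxyl group and the doubly bonded oxygen O5. The product is `COC(C)(O)NO`, and with labels the whole change is `O[NH:1][CH3:8].C[C:6](O)=[O:5]>>C[C:6](O)([O:5][CH3:8])[NH:1]O`. Reading across the arrow, N1-C6 forms and C8-O5 forms, C8-N1 breaks, and C6-O5 drops to a single bond. The methyl group leaves nitrogen and ends on the oxygen, while the nitrogen ends on C6. The reacting atoms N1, C6, O5 and C8 close a ring of four atoms at the transition state.

What would one expect from the structures alone? The forecaster reasoned that the nitrogen is a fair nucleophile and C6 a fair electrophile, so that the contact between them should develop earliest. It reasoned that O5 would gather negative charge as the carbonyl group opens, and that this charge would then reach for the methyl carbon. The forecaster judged the methyl shift to be a substitution at a saturated carbon forced through a small cyclic arrangement, and it expected this to be the costly part. The saddle point should therefore come late, with the methyl group caught between its two hosts. The forecaster pictured two stages through a single saddle, an addition and then the methyl jump. With no stabilisation of separated charge, the forecaster expected a very high barrier.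

Now we walk the computed path. Two conventions before anything else: what follows is electronic energy at B3LYP-D3(BJ)/def2-SVP in the gas phase wherever nothing else is named, with each barrier counted from the complex of the two partners, and charges are IAO charges and bond orders are Wiberg bond orders in the IAO basis.

We stop in the middle of the stretch and look at all three contacts around N1 and C8: 50% into the stretch of the path in which the bonds change, the electronic energy at B3LYP-D3(BJ)/def2-SVP in the gas phase stands at 50.8 kcal/mol above the complex of the two partners; N1-C6 is 1.61 Å long (bond order 0.67), C8-O5 is 2.36 Å long (0.06), C8-N1 is 1.80 Å long (0.82). The thing to watch next is the methyl carbon and its distances to nitrogen and oxygen. Where does the top of the path lie? In the calculation, the transition state comes at 73% of the stretch of the path in which the bonds change. Just past that place we look at the same three bonds again: 75% into the stretch of the path in which the bonds change, the electronic energy at B3LYP-D3(BJ)/def2-SVP in the gas phase stands at 74.0 kcal/mol above the complex of the two partners; N1-C6 is 1.50 Å long (bond order 0.86), C8-O5 is 2.05 Å long (0.46), C8-N1 is 2.12 Å long (0.39).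

How high is the climb? The path's own top corresponds to a barrier in electronic energy above the complex of the two partners at B3LYP-D3(BJ)/def2-SVP in the gas phase that comes to 74.2 kcal/mol. A single-point energy on the same geometries yields a barrier in electronic energy above the complex of the two partners at ωB97M-V/def2-TZVP//B3LYP-D3(BJ)/def2-SVP in the gas phase that comes to 76.5 kcal/mol. Regarding the height, the blind forecast of 55.0 kcal/mol for the barrier in electronic energy above the complex of the two partners at B3LYP-D3(BJ)/def2-SVP in the gas phase was 19.2 kcal/mol too low.

Which bond moves when? For the new bond to carbon, N1-C6 is half changed at 30% of the stretch of the path in which the bonds change. For the methyl group's new bond, C8-O5 is half changed at 76% of that stretch. Concerning the sequence, the blind forecast that N1-C6 would change before C8-O5 along the path holds: along the path C8-O5 lags behind N1-C6. The forecast that the transition state would be late holds: judged by how far the bond changes have come, the transition state is late. As to the form of the path, the forecast that the path would run in two stages does not hold: along the path the bonds change in one stage.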